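A: How much does the barrier of this step depend on the level of theory?

B: Start with the groups on the reacting atoms in `Cl[C:7]1=[CH:3]C[CH:6]=[CH:4]1.C/[N:9]=[CH:5]/c1cccc(C#N)c1>>C[N:9]1[C@H:6]2C[C@H:3]([C:7](Cl)=[CH:4]2)[C@@H:5]1c1cccc(C#N)c1`. The left-hand molecule is a five-membered ring. C3 carries a hydrogen and is bonded to C7, and C7 bears the chlorine. C6 also carries a hydrogen, and its ring neighbour C4 joins it to C7. A methylene group links C3 and C6. In the other molecule, N9 bears a methyl group, while C5 bears a hydrogen and a phenyl ring with a cyano group in the meta position.

Two bonds form: C3-C5 and C6-N9. C5-N9 drops to a single bond, C3-C7 and C4-C6 each drop to a single bond, and C7-C4 rises to a double bond. As drawn, from left to right, this step is a hetero-Diels-Alder reaction of a diene with a heterodienophile. The transition state is endo, and at this saddle point the reacting atoms form a ring of six atoms.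

The saddle point and the minima on both sides were optimised at B3LYP-D3(BJ)/def2-SVP, and every other level here is a single point on those geometries. That leaves three open questions. What does each of the other levels do to the barrier? How high is the barrier at each level? And what energy separates the two sides of the step?

The setting, unless another is named: electronic energy, B3LYP-D3(BJ)/def2-SVP, the gas phase, with a barrier measured from the separated molecules.

Take the shifts one level at a time. Set against B3LYP-D3(BJ)/def2-SVP, PBE0-D3(BJ)/def2-TZVP//B3LYP-D3(BJ)/def2-SVP raises the barrier, counted from the separated molecules, by 1.8 kcal/mol; both barriers are in electronic energy in the gas phase. Turning to the remaining level, set against B3LYP-D3(BJ)/def2-SVP, ωB97X-D/6-311+G(d,p)//B3LYP-D3(BJ)/def2-SVP raises the barrier, counted from the separated molecules, by 6.9 kcal/mol; both barriers are in electronic energy in the gas phase.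

Now for the barriers themselves. On the geometries optimised at B3LYP-D3(BJ)/def2-SVP, the saddle point's and those of the minima on both sides, the barrier in electronic energy above the separated molecules in the gas phase comes to 17.5 kcal/mol at B3LYP-D3(BJ)/def2-SVP, 19.3 kcal/mol at PBE0-D3(BJ)/def2-TZVP and 24.4 kcal/mol at ωB97X-D/6-311+G(d,p).

The two sides of the step remain. The calculation places between them a reaction energy of -14.9 kcal/mol at B3LYP-D3(BJ)/def2-SVP in the gas phase, in electronic energy, between the separate, relaxed molecules of the two sides. Next comes a reaction energy of -17.7 kcal/mol at PBE0-D3(BJ)/def2-TZVP//B3LYP-D3(BJ)/def2-SVP in the gas phase, in electronic energy, between the separate, relaxed molecules of the two sides. Third stands a reaction energy of -16.9 kcal/mol at ωB97X-D/6-311+G(d,p)//B3LYP-D3(BJ)/def2-SVP in the gas phase, in electronic energy, between the separate, relaxed molecules of the two sides.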